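`FC(F)[C:6]#[N+:1][S-:9].C[C:5](c1ncco1)=[O:8]>>C[C@@:5]1(c2ncco2)[S:9][N:1]=[C:6](C(F)F)[O:8]1`

`[CH:6]#[N+:1][S-:9].C[C:5](c1ncco1)=[O:8]>>C[C@:5]1(c2ncco2)[S:9][N:1]=[CH:6][O:8]1`

The pair shown is made of two reactions of a single class: from left to right as drawn, a 1,3-dipolar cycloaddition of a nitrile sulfide to a carbonyl group each time.

Both reactions share one molecule on the left-hand side, the ketone `C[C:5](=[O:8])c1ncco1`, whose carbonyl carbon C5 carries a methyl group and an oxazole ring and whose carbonyl oxygen is O8. Its partner on that side is a nitrile sulfide, a chain of C6, N1 and S9 with a triple bond between C6 and N1, a positive formal charge on N1 and a negative formal charge on S9: `FC(F)[C:6]#[N+:1][S-:9]` in the difluoromethyl member and `[CH:6]#[N+:1][S-:9]` in the hydrogen member. The right-hand side of each reaction is a single molecule with a five-membered ring: `C[C@:5]1(c2ncco2)[O:8][C:6](C(F)F)=[N:1][S:9]1` and `C[C@@:5]1(c2ncco2)[O:8][CH:6]=[N:1][S:9]1`. Its ring atoms run C5, S9, N1, C6, O8. The right-hand side has two bonds that the left-hand side lacks, C6-O8 and S9-C5. No bond is gone; C6-N1 is a double bond on the right-hand side, O8-C5 drops to a single bond, and the formal charges on N1 and S9 are gone. The one group changed from member to member is the substituent on C6: a difluoromethyl group in the difluoromethyl member, a hydrogen atom in the hydrogen member. On both sides it sits directly on C6, an atom whose bonds change: on the left-hand side at the end of the chain, on the right-hand side on the ring carbon between N1 and O8.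

The level B3LYP-D3(BJ)/def2-SVP and the gas phase are common to the four reaction energies; both reaction energies are defined alike: the difference between the separate, relaxed molecules of the two sides, with the left-hand side subtracted; the same structures, optimised at B3LYP-D3(BJ)/def2-SVP, are used for both kinds of energy, and the harmonic frequencies come from that level; lower means further towards the negative; at 1.0 kcal/mol or less apart, two reaction energies are too close to call; zero-point correction means adding, for each molecule, the energy that its harmonic vibrations keep at absolute zero. The reaction energies in electronic energy are -34.4 kcal/mol (the difluoromethyl member) and -31.6 kcal/mol (the hydrogen member): a difference of 2.8 kcal/mol, and the difluoromethyl member lies lower. For the reaction energy in the zero-point-corrected energy the calculation returns -31.2 kcal/mol for the difluoromethyl member and -27.3 kcal/mol for the hydrogen member; the difluoromethyl member's reaction energy is the lower of the two, by 3.9 kcal/mol. Subtracting the difluoromethyl member's reaction energy from the hydrogen member's gives the energy of a formal exchange: the hydrogen member's reaction forwards, the difluoromethyl member's backwards. The shifts from electronic energy to the zero-point-corrected energy are +3.2 kcal/mol (the difluoromethyl member) and +4.3 kcal/mol (the hydrogen member); the difference was +2.8 kcal/mol and becomes +3.9 kcal/mol: a change of 1.1 kcal/mol. In this class, where 38 pairs of 36 reactions are counted, by size, reaction energies shift by 3.6 kcal/mol in the median and differences change by 0.9 kcal/mol; eight in ten differences change by no more than 1.1 kcal/mol; ranking is possible in electronic energy for 31 pairs: in the zero-point-corrected energy the ranking comes out the same in 23, opposite in none, too close to call in 8; that count includes this pair. In the case of one more pair from this class, take the difference as it stands in electronic energy and use that value in the zero-point-corrected energy: eight pairs out of ten stay within 1.1 kcal/mol; the lower member stays the lower in 23 of 31 pairs that can be ranked; the 0.9 kcal/mol of a difference compares with 3.6 kcal/mol for a reaction energy on its own: at least double; the counts compare one setting with the other and give no verdict on the harmonic treatment. For this pair the rule is off by 1.1 kcal/mol, a miss within the 1.1 kcal/mol that covers eight pairs in ten; the difluoromethyl member stays the lower member, in electronic energy and in the zero-point-corrected energy.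

How often such an estimate holds was counted on some computed cases of the class; for further cases it may hold less often.

The electronic reaction energies are better taken from ωB97M-V/def2-TZVP, which on the same geometries gives -43.3 kcal/mol for the difluoromethyl member and -38.7 kcal/mol for the hydrogen member.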